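`C[CH:3]=[N+:9]=[N-:7].CC(C)N(C)[C:8]#[N:4]>>CC(C)N(C)[C:8]1=[N:4][N:7]=[N:9][C@@H:3]1C`

`C[CH:3]=[N+:9]=[N-:7].CCN(C)[C:8]#[N:4]>>CCN(C)[C:8]1=[N:4][N:7]=[N:9][C@H:3]1C`

One class holds both reactions shown: taken from left to right as drawn, either one is a 1,3-dipolar cycloaddition of a diazo compound to a cyano group.

The isopropyl member and the ethyl member start from the same diazo compound: C3 carries a methyl group and a hydrogen, and the chain runs on to N9 and N7, with a formal plus charge on N9 and a formal minus charge on N7. The other molecule on the left-hand side of each is an amine whose nitrogen carries a methyl group, one other alkyl group and the cyano carbon C8, triple-bonded to N4. On the right-hand side of each stands a single molecule with a ring of five atoms: C3, C8, N4, N7, N9. Two bonds are new there, C3-C8 and N7-N4. No bond is gone outright, and the two formal charges are gone. C3-N9 drops to a single bond, and C8-N4 is a double bond on the right-hand side, where it was triple. The one group that is changed is that other alkyl group: isopropyl in the isopropyl member, ethyl in the ethyl member. On both sides it sits on the amine nitrogen, which is bonded to C8, so it stands one atom off C8 and is bonded to none of the atoms whose bonds change.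

Neither kind of energy has structures of its own: structures and harmonic frequencies are those of B3LYP-D3(BJ)/def2-SVP; a reaction energy is, for both members, the difference between the separate, relaxed molecules of the two sides, left-hand side subtracted from right-hand side; two reaction energies within 1.0 kcal/mol of each other are too close to call; otherwise the more negative one is named as the lower; what is compared throughout is the reaction energy at B3LYP-D3(BJ)/def2-SVP in the gas phase; a molecule's zero-point-corrected energy takes in, beside the electronic energy, the energy that its harmonic vibrations keep at absolute zero.

In electronic energy the isopropyl member shows a reaction energy of -24.4 kcal/mol, the ethyl member one of -25.6 kcal/mol: a difference of 1.2 kcal/mol, and the ethyl member lies lower.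

The isopropyl member has a reaction energy of -19.6 kcal/mol in the zero-point-corrected energy, the ethyl member one of -20.9 kcal/mol; the difference comes to 1.3 kcal/mol, and the lower value belongs to the ethyl member.

The difference, the ethyl member's reaction energy less the isopropyl member's, is itself a reaction energy: that of a formal exchange, the ethyl member's reaction run forwards and the isopropyl member's run backwards.

As the kind of energy changes, the isopropyl member's reaction energy shifts by +4.8 kcal/mol, the ethyl member's by +4.7 kcal/mol; that takes the difference from -1.2 kcal/mol to -1.3 kcal/mol: a change of 0.1 kcal/mol.

The count for this class covers 47 pairs built from 39 reactions: by size, reaction energies shift by 4.2 kcal/mol in the median and differences change by 0.2 kcal/mol; eight in ten differences change by no more than 0.8 kcal/mol; of 38 pairs with a lower member in electronic energy, that member is still the lower in the zero-point-corrected energy in 35, the other one in none, and the call is too close in 3; this pair was itself counted.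

Looking ahead to the next pair of this class, the difference in electronic energy serves as the estimate in the zero-point-corrected energy, to within 0.8 kcal/mol eight times out of ten; the ranking is kept in 35 of 38 ranked pairs; one reaction energy alone shifts by 4.2 kcal/mol in the median, at least double the 0.2 kcal/mol of a difference; the counts compare one setting with the other and give no verdict on the harmonic treatment.

This pair: a change of 0.1 kcal/mol in the difference, within the 0.8 kcal/mol that covers eight pairs in ten; the ranking is the same both times: the ethyl member lies lower in electronic energy and in the zero-point-corrected energy.

How often such an estimate holds was counted on some computed cases of the class; for further cases it may hold less often.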